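`c1ccc(cc1)C/[N+](=C/c1[c:5](nc2c(cccc2)c1)[Cl:9])[O-].C[S-:1]`

The first thought on seeing these structures goes to C5, the ring carbon that bears the chlorine: `c1ccc(cc1)C/[N+](=C/c1[c:5](nc2c(cccc2)c1)[Cl:9])[O-].C[S-:1]>>c12ccccc1n[c:5](c(/C=[N+](/Cc1ccccc1)[O-])c2)[S:1]C.[Cl-:9]`. The change drawn is an attack by an anionic nucleophile on a halogen-bearing aromatic carbon.

What would have to be known about that carbon? The forecaster expected the ring nitrogen to take up much of the incoming negative charge. It reasoned that the conjugated nitrone could spread some of that charge further. The forecaster judged chloride a good leaving group and the sulfur anion soft and fairly stabilised. The forecaster pictured one transition state in which sulfur has largely bonded to C5 and C5-Cl9 has begun to stretch.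

How close would sulfur stand at that point? The forecaster reasoned that a thiolate is a weaker carbon nucleophile than an alkoxide and that dearomatisation is costly. It concluded that the transition state should be moderately late in the approach of sulfur. C5-Cl9 should stretch as chloride departs and the ring pyramidalises.

And how high would the barrier be? The forecaster assumed that contacts with acidic carbon-hydrogen sites near the nitrone and the benzyl group would bind the thiolate in the gas phase. It expected part of that binding to be given up at C5. The forecaster reasoned that spreading the charge concentrated on sulfur would offset part of the cost. With nothing to hold the anion back in the gas phase, the intrinsic barrier should benefit.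

Each of these questions needs a number. A neural network potential named OrbMol v2 supplied both geometries and energies. Counting starts at the partners' complex, with gas-phase free energy (298 K, 1 atm, low modes after Grimme).

What separates the two sides of the reaction? This step has a -36.2 kcal/mol reaction energy between the minima at either end, where the products remain together as one complex. And the climb? The calculation puts it at a 6.4 kcal/mol barrier. The blind guess of 11.0 kcal/mol for the barrier ended up 4.6 kcal/mol too high. The barrier is counted from a single arrangement and conformer of the partners, and a lower one may exist.

Where does the charge stand, and where do the bonds? Wiberg bond orders and charges were taken from GFN2-xTB. The methanethiolate has given up electron density at the saddle point, and the substrate has taken up electron density at the saddle point.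

Take the carbon-sulfur bond. The product shows a C5-S1 distance of 1.76 Å at the end of the path, and the computed saddle point has a C5-S1 length of 2.40 Å at the saddle point. The guess of 2.20 Å for C5-S1 lay 0.20 Å too short. The matching figure for its strength is a C5-S1 bond order of 0.37.

What of the carbon-chlorine bond? The saddle point has a C5-Cl9 bond order of 0.88. The reactant shows C5-Cl9 measuring 1.75 Å at the reactant end of the path, and the saddle point shows C5-Cl9 of length 1.81 Å in the transition state. The guess of 2.00 Å for C5-Cl9 turned out 0.19 Å too long. The potential imitates ωB97M-V in def2-TZVPD. A fit to DFT on related steps lowered the energy of the saddle point by three tenths of a kcal/mol.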